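`CN[C:5](=O)/[N:8]=[CH:6]/C`

Notes to self on this step. C6 carries a methyl group and H6, and it is double-bonded to N8. N8 is single-bonded to C5, the carbonyl carbon, which also carries the methylamino group. The step as drawn: `CN[C:5](=O)/[N:8]=[CH:6]/C>>CN[CH:5]=O.C[C:6]#[N:8]`.

H6 starts on C6 and ends on C5, so C5-H6 forms and C6-H6 breaks. C5-N8 breaks as well, and that splits the molecule into the two products. C6-N8 starts as the double bond drawn in the reactant and ends as the triple bond drawn in the product. At the transition state, C5, H6, C6 and N8 make a ring of four atoms.

The forecaster reasoned that the electron count of this hydrogen shift was that of a thermally forbidden process. It argued that a hydrogen only partly bonded to either carbon would add to the cost of the barrier. The forecaster expected C6-H6 to lengthen first, with C6 going linear as H6 lifts off. C5-H6 should form in earnest only as C5 pyramidalizes and C5-N8 gives way. The forecaster reasoned that the products would be stabilised only once H6 had largely arrived, so the transition state should be late. The forecaster expected a single stage with no intermediate on the way.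

Now the path itself. What follows is electronic energy at B3LYP-D3(BJ)/def2-SVP in the gas phase wherever nothing else is named, with each barrier counted from the minimum at the reactant end of the path. The bond orders are of Wiberg's kind, in the IAO basis.

Three bonds to watch, C5-H6, C6-H6 and C5-N8: at 5% of the stretch of the path in which the bonds change the electronic energy at B3LYP-D3(BJ)/def2-SVP in the gas phase is 48.4 kcal/mol above the minimum at the reactant end of the path, with C5-H6 at 1.91 Å (bond order 0.03), C6-H6 at 1.11 Å (0.88), C5-N8 at 1.56 Å (0.86).

How far along is the change in each of these bonds? C5-H6 is half changed at 55% of the stretch of the path in which the bonds change, C6-H6 is half changed at 50% of that stretch, and C5-N8 is half changed at 50% of that stretch. On the sequence, the blind forecast that C6-H6 would change before C5-H6 along the path stays open: the calculation does not settle it.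

Where does the transition state lie? The transition state comes at 55% of the stretch of the path in which the bonds change. Back to C5-H6, C6-H6 and C5-N8: at 55% of the stretch of the path in which the bonds change the electronic energy at B3LYP-D3(BJ)/def2-SVP in the gas phase is 95.9 kcal/mol above the minimum at the reactant end of the path, with C5-H6 at 1.38 Å (bond order 0.43), C6-H6 at 1.45 Å (0.34), C5-N8 at 1.86 Å (0.43). For the position of this saddle point, the blind forecast that the transition state would be late does not hold: the three forming and breaking bonds have made 56% of their change in bond order at the transition state, on average: by that measure (under 40% early, over 60% late) it is central; where it lies on the way, in per cent of the stretch, is another measure.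

How high is the barrier? The calculation gives a 93.7 kcal/mol barrier in electronic energy above the minimum at the reactant end of the path at ωB97M-V/def2-TZVP//B3LYP-D3(BJ)/def2-SVP in the gas phase. Beside it stands a 95.9 kcal/mol barrier in electronic energy above the minimum at the reactant end of the path at B3LYP-D3(BJ)/def2-SVP in the gas phase. The blind forecast of 52.0 kcal/mol for the barrier in electronic energy above the minimum at the reactant end of the path at B3LYP-D3(BJ)/def2-SVP in the gas phase came out 43.9 kcal/mol too low.

The blind forecast that the path would run in one stage holds: the path has a single stage.

At 55% of the stretch of the path in which the bonds change the path is not yet at its end: the energy there lies 89.1 kcal/mol above the minimum at the product end of the path. The calculation finds a reaction energy in electronic energy between the minima at the two ends of the path at B3LYP-D3(BJ)/def2-SVP in the gas phase that comes to 6.8 kcal/mol.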